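Question: which bonds change, and between which atoms, in the step `[H]/[N:9]=[C:5](/C)[C:1](C)=[C:6](O)O>>C[C:1]1=[C:5](C)[NH:9][C:6]1(O)O`? The ring in which they change is that of the four reacting atoms at the saddle point: C1, C5, N9 and C6. In this step a carbon-nitrogen bond forms, a carbon-carbon single bond becomes a double bond, a carbon-carbon double bond becomes a single bond and a carbon-nitrogen double bond becomes a single bond; the steps of its class, steps that start from one molecule, taken from a public data set and computed anew, all share this pattern of bonds between the same elements. Of a structure only the changing bonds, and which of them have an atom in common, decide on membership; 9 non-hydrogen atoms is the largest member's size. The reactant is an open chain with these four atoms as its backbone. At one end stands C6, which bears two hydroxyl groups and is double-bonded to C1. C1 carries a methyl group and is joined by a single bond to C5. C5 carries a second methyl group and is double-bonded to N9, and N9, at the other end of the chain, bears one hydrogen. The new bond joins the two ends of the chain: C6-N9 forms. C6-C1 drops to a single bond, C1-C5 rises to a double bond, and C5-N9 drops to a single bond. The product, `C[C:5]1=[C:1](C)[C:6](O)(O)[NH:9]1`, is a ring of four atoms: C6 now has four single bonds, N9 has single bonds to C5 and C6 beside its hydrogen, and C1 and C5 are the two carbons of the ring's double bond. The two barriers are taken from the minimum at the reactant end of the path; one level serves throughout, B3LYP-D3(BJ)/def2-SVP in the gas phase, for geometries and harmonic frequencies too; in this class one molecule passes through the saddle point. To the electronic barrier is added the change in zero-point energy, the energy that a molecule's vibrations keep even at absolute zero. In electronic energy the barrier is 46.3 kcal/mol, with zero-point energy 44.5 kcal/mol: this step's correction comes to -1.8 kcal/mol. Counted over 212 of the class's steps, the correction has a median of -1.3 kcal/mol; the middle four fifths reach from -2.0 kcal/mol to -0.8 kcal/mol; the step told here lies inside that range. The rule to carry over: electronic barrier less 1.3 kcal/mol gives the barrier with zero-point energy, within 0.7 kcal/mol for at least four in five counted steps. The rule's answer for this step is 45.0 kcal/mol, the calculated barrier 44.5 kcal/mol; they part by 0.5 kcal/mol: inside the margin.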